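`C[CH:8]=[N+:3]=[N-:4].CS(=O)(=O)[C:9]#[N:6]`

What does this step make of its two molecules, and what margin goes with an estimate of its reaction energy from the count of molecules and from its class? The ring of atoms in which the bonds change has five members, C8, N3, N4, N6 and C9, and the reaction as drawn is `C[CH:8]=[N+:3]=[N-:4].CS(=O)(=O)[C:9]#[N:6]>>CS(=O)(=O)[C:9]1=[N:6][N:4]=[N:3][C@@H:8]1C`. The step drawn here, read from left to right, is a 1,3-dipolar cycloaddition of a diazo compound to a cyano group. On the left stands the diazo compound `C[CH:8]=[N+:3]=[N-:4]`. Its chain runs from C8 through N3 to N4, with a formal positive charge on N3 and a formal negative charge on N4, and C8 carries a methyl group and one hydrogen. Its partner `CS(=O)(=O)[C:9]#[N:6]` holds the cyano group, C9-N6, drawn as a triple bond, and C9 carries a methylsulfonyl group. On the right stands one molecule, the ring compound `C[C@H:8]1[N:3]=[N:4][N:6]=[C:9]1S(C)(=O)=O`. Two bonds form: C8-C9 joins the carbon end of the diazo compound to the cyano carbon, and N4-N6 joins its terminal nitrogen to the cyano nitrogen. C8-N3 drops to a single bond, and C9-N6 drops to a double bond. No pair of atoms bonded on the left stands apart on the right. The formal charges on N3 and N4 are gone in the product, which is drawn neutral. C8 is a stereocentre in the product, drawn in one configuration.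

In this class two molecules become one; the geometries, the harmonic frequencies and the energies all come from one level, B3LYP-D3(BJ)/def2-SVP in the gas phase; each reaction energy is the difference between the separate, relaxed molecules of the two sides: what the product side has, less what the reactant side has; each species counts as an ideal gas at 1 atm, 298.15 K. This step has an electronic reaction energy of -27.0 kcal/mol; in free energy it stands at -9.4 kcal/mol: a correction of +17.6 kcal/mol. By itself the entropy term is +14.9 kcal/mol: of two molecules' translation and rotation only one molecule's is left in the product; zero-point energy and thermal enthalpy make up the other +2.7 kcal/mol of the correction. Over 22,021 computed steps of every class in which two molecules become one (up to 28 non-hydrogen atoms), the median of the corrections is +18.1 kcal/mol and four in five fall between +16.1 kcal/mol and +19.7 kcal/mol; a step of an unknown class can go by this: add 18.1 kcal/mol to its electronic reaction energy, give or take 2.0 kcal/mol. The margin is too narrow for some kinds of joining, though, whose correction is only about 15 kcal/mol. Counting this class alone, 63 steps give a median correction of +17.2 kcal/mol, four in five between +15.9 kcal/mol and +17.8 kcal/mol; this step's own correction lies inside that range. The reaction energy in free energy of a further step of this class is estimated by its electronic reaction energy plus 17.2 kcal/mol, the margin being 1.3 kcal/mol, as far as that range reaches from the median; it is the correction's spread that the margin measures: how accurate the reaction energy is at this level is another matter. The coarser rule, worked on this step, gives -8.9 kcal/mol where the calculation has -9.4 kcal/mol: 0.5 kcal/mol apart, inside the coarser rule's margin of 2.0 kcal/mol. With the class's median instead, -27.0 kcal/mol plus 17.2 kcal/mol makes -9.8 kcal/mol, 0.4 kcal/mol away from the computed -9.4 kcal/mol, inside the class's margin of 1.3 kcal/mol; here the class's rule comes nearer.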